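Bonds to make in `CC(C)[C:2](=[O:8])[CH:1]=[C:6]=[O:10].CS(=O)(=O)/[N:5]=[CH:7]/C>>CC(C)[C:2]1=[CH:1][C:6](=[O:10])[N:5](S(C)(=O)=O)[C@@H:7](C)[O:8]1`: O8-C7 and C6-N5, two new single bonds, and no pair of atoms bonded on the left ends up unbonded on the right. The step drawn here, read from left to right, is a [4+2] cycloaddition of an alpha-oxoketene with an imine to a 2,3-dihydro-1,3-oxazin-4-one.

Left side, molecule one, the alpha-oxoketene: an isopropyl group sits on C2, a ketone carbon with its double bond to O8. C2 is joined to C1, a carbon with one hydrogen, and C1 is double bonded to C6, the ketene carbon, which is double bonded in turn to O10. Molecule two, the imine: a double bond between N5 and C7, a methanesulfonyl group on N5, and a methyl group and one hydrogen on C7.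

Right side: one molecule, a six-membered ring with one oxygen and one nitrogen in it. Ring order is O8, C2, C1, C6, N5, C7. O8-C2 drops to a single bond, C1-C6 drops to a single bond, C7-N5 drops to a single bond, and C2-C1 rises to a double bond. That ring double bond carries the isopropyl group at C2 and the hydrogen at C1. C6 is now a ring carbonyl carbon, bonded to O10 and N5. N5 has three bonds, to C6, C7 and the sulfur. C7 stands between O8 and N5 with its methyl group and hydrogen, four different substituents, and the product is drawn as one configuration at that stereocentre.

The geometries come from B3LYP-D3(BJ)/def2-SVP and stay the same at both levels; the comparison is of electronic energies in the gas phase; each reaction energy is taken between the separate, relaxed molecules of the two sides. At B3LYP-D3(BJ)/def2-SVP this step's reaction energy is -40.2 kcal/mol; at ωB97M-V/def2-TZVP it is -34.7 kcal/mol; the shift is +5.5 kcal/mol. For this class (40 counted steps), the median shift is +5.5 kcal/mol and eight of ten fall between +2.3 kcal/mol and +6.3 kcal/mol; this step, one of those counted, lies inside that span. On a further step of the class, the reaction energy at ωB97M-V/def2-TZVP is estimated as the one at B3LYP-D3(BJ)/def2-SVP plus 5.5 kcal/mol, usually to within 3.2 kcal/mol (how far the span above reaches from its median); that margin is on the change of level alone. Worked on this step, -40.2 kcal/mol plus 5.5 kcal/mol makes -34.7 kcal/mol: the value at ωB97M-V/def2-TZVP, to the tenth.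

How often such an estimate holds was counted on some computed cases of the class; for further cases it may hold less often.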